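The step is this one: `[CoH:1]<-1(<-[CH:3](CSc2nnc(-c3c(Cl)c(nn3C)CC)s2)=[CH2:4]1)(<-[C-]#[O+])(<-[C-:5]#[O+])<-[C-]#[O+]>>[Co:1]([C@@H:3]([CH3:4])CSc1sc(nn1)-c1c(Cl)c(nn1C)CC)(<-[C-]#[O+])(<-[C-]#[O+])<-[C-:5]#[O+]`. C4-H1 forms, and Co1-H1 and Co1-C4 pass into an agostic contact. The step is a hydride shift from cobalt to the end carbon of a bound alkene. On the alkene, C4 is the bare methylene end, while C3 carries a thioether side chain. The sulfur of that chain sits on a thiadiazole ring, which bears a pyrazole with chlorine, ethyl and methyl groups. Both geometries and energies were computed with a neural network potential named OrbMol v2; OrbMol v2 was fitted to ωB97M-V/def2-TZVPD, and a small network trained at that level on like steps corrected energies and geometries alike. At the start Co1 bears three carbon monoxide ligands. The alkene starts lined up with the bond from Co1 to H1. On Co1, C5 starts opposite H1, and at the end it stands beside H1. At the end H1 and C4 are held by Co1 in an agostic contact, which the drawing omits. The complex was computed as a singlet at all three points.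

The forecaster had the drawing, the kind of step, the method and a note on the starting form, and no number. The forecaster read the metal as holding a full electron count at the start and judged the vacancy left by insertion to be the main cost. It reasoned that a mobile hydride on a late metal needed little reorganisation and that C5, a strong acceptor, weakened the Co1-H1 bond, and it expected a small barrier. It judged the secondary alkyl left on C3 somewhat more crowded and slightly less strongly bound than a primary one, and it expected the heteroaryl end to matter little, apart from weak dispersion contacts. It reasoned that the new C4-H1 bond was much stronger than the bond it replaced, that the metal lost the donation of the alkene, and that an agostic contact from the new methyl group or nearby sulfur partly refilled the vacancy, and it expected a mildly downhill step. It expected an early to central saddle point resembling a hydride in transit to C4, with Co1-H1 stretched only slightly, as the metal kept contact with the migrating hydrogen, and with C4-H1 still long.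

Barriers are counted from the starting minimum, in gas-phase electronic energy. The step takes a climb of 1.9 kcal/mol to the saddle point. The barrier comes from one initial conformer. The guess for the barrier, 6.0 kcal/mol, came out 4.1 kcal/mol too high. The end lies 6.7 kcal/mol below the start, and the guess for the end minus the start, -4.0 kcal/mol, lay 2.7 kcal/mol too high. The profile also presents a return barrier of 8.6 kcal/mol. One barrier of the step, forward or back, lies near the method's error. Electronic energies contain no zero-point energy, while a hydrogen moves in this step.

Around the moving hydrogen, the lengths run as follows. C4-H1 is 1.66 Å at the saddle point and 1.16 Å at the end, and the guess of 1.72 Å for C4-H1 in the transition state ended up 0.06 Å too long. Co1-H1 moves from 1.48 Å at the start to 1.50 Å in the transition structure and to 1.76 Å at the end, and for Co1-H1 in the transition state the guess was 1.53 Å, 0.03 Å too long. At the saddle point Co1-C4 is 2.12 Å; it is 2.20 Å at the start and 2.22 Å at the end. At the saddle point Co1-C3 is 2.08 Å, at the end 1.97 Å. C3-C4 goes from 1.36 Å through 1.40 Å at the transition state to 1.50 Å. The angle Co1-H1-C4 measures 85° at the transition state, and the angle C3-Co1-H1 measures 89° in the transition structure.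

Only this one step of the cycle was calculated. Forms with the ligands rearranged were not computed, and no other reactive group of the molecule was tested. The drawing fixed which carbon ends on cobalt, and the calculation did not choose it.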